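Bonds to track in `C[C:4](C)=[N+:3](c1ccc(Br)cc1)[BH3-:1]>>C[CH:4](C)[N:3](c1ccc(Br)cc1)[BH2:1]`: H1-C4 has to form and B1-H1 has to break. As drawn, from left to right, this step is a hydride shift from boron to carbon in the Lewis adduct of a borane and an imine. The step starts from the Lewis adduct of the borane and the imine, and the B-N bond stays; the saddle point and the path are computed here for that adduct alone, in the gas phase.

Start with the reactant. B1 holds three hydrogens, H1 among them, and is bonded to N3; it carries the formal negative charge. N3 carries the formal positive charge and has three partners: B1, C4 and a benzene ring with bromine para to N3. C4-N3 is drawn as a double bond, and the other two partners of C4 are methyl groups, with no hydrogen on C4 as drawn. The atoms in play make a chain of four: H1, B1, N3, C4.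

In the product, the former H1 is bonded to C4, and C4-N3 drops to a single bond. C4 now has four partners: N3, the former H1 and the two methyl groups, which makes an isopropyl group on N3. B1 has two hydrogens left. Neither B1 nor N3 carries a formal charge in the product.

Every structure stays as optimised in the gas phase; a solvent model changes the energy alone; as its zero a barrier has the reactant at its lowest located minimum; the barriers told here are electronic energies, all at B3LYP-D3(BJ)/def2-SVP. For this step a barrier of 25.3 kcal/mol in the gas phase stands beside one of 26.9 kcal/mol in a conductor-like polarizable continuum model of toluene: a change of +1.6 kcal/mol. With 108 steps of this class counted, a median shift of +1.4 kcal/mol is found, and a span of +1.0 kcal/mol to +1.8 kcal/mol for eight of ten; this step is one of the counted; it lies within that span. For a further step that belongs to this class, the class's rule gives that step's barrier in the conductor-like model of toluene as the one in the gas phase plus 1.4 kcal/mol; the margin on that is 0.4 kcal/mol (so far does the span reach from its median); such a margin leaves the continuum model's own error aside. Worked through for this step, 25.3 kcal/mol plus 1.4 kcal/mol equals 26.7 kcal/mol; in the conductor-like model of toluene the calculation finds 26.9 kcal/mol; the gap, 0.2 kcal/mol, lies inside the margin; without the 1.4 kcal/mol of the rule the gap is 1.6 kcal/mol.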